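Question: in the step `c1ccc([N+:6](=[CH2:9])[O-:7])cc1.CO[C:8]#[CH:4]>>CO[C:8]1=[CH:4][CH2:9][N:6](c2ccccc2)[O:7]1`, which bonds have to be made and broken, and how high is its barrier?

As drawn, from left to right, this step is a 1,3-dipolar cycloaddition of a nitrone to an alkyne.

Two bonds have to be made. C9-C4 forms between the methylene carbon of the nitrone and the terminal carbon of the alkyne. O7-C8 forms between the nitrone oxygen and the alkyne carbon that carries the methoxy group. Two drawn multiple bonds each give up one bond: C9-N6 drops to a single bond, and C4-C8 drops to a double bond. No bond between labelled atoms is drawn as broken.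

The nitrone offers a chain of three reacting atoms: C9, N6 and O7. C9 is a methylene end with two hydrogens and a double bond to N6. N6 carries a formal positive charge and a phenyl ring. O7 is a terminal oxygen with a formal negative charge, joined to N6 by a single bond. The alkyne offers two reacting atoms, C8 and C4, joined by a triple bond. C4 is the terminal carbon and bears one hydrogen. C8 bears the methoxy group through its oxygen. The phenyl ring and the methoxy group stay attached to their atoms throughout the step.

New in the product is a five-membered ring of O7, C8, C4, C9 and N6, with one double bond in it. C8 now bears both O7 and the methoxy group, C9 is a methylene group between N6 and C4, and N6 is neutral, as is O7.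

Barriers from the separated molecules, in electronic energy, in the gas phase, on geometries optimised at B3LYP-D3(BJ)/def2-SVP.

The barrier of this step: 2.8 kcal/mol at B3LYP-D3(BJ)/def2-SVP; 6.9 kcal/mol at B3LYP-D3(BJ)/def2-TZVP; the move, +4.1 kcal/mol.

Among the 194 steps of its class computed alike the median move is +4.6 kcal/mol; between +3.8 kcal/mol and +5.4 kcal/mol lie eight of ten: this step lies inside that span.

The barrier at B3LYP-D3(BJ)/def2-SVP with the class's median added came within 0.8 kcal/mol of the barrier at B3LYP-D3(BJ)/def2-TZVP in eight of ten or more of these steps: allow for as much on a next step of the class.

For this step the sum is 7.4 kcal/mol and the barrier at B3LYP-D3(BJ)/def2-TZVP 6.9 kcal/mol: 0.5 kcal/mol apart, within the allowance.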